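Start with the drawing, and read it with me: `[CH2:1]=[CH:9][CH:5]=[CH2:3].O=C[C:8](Cl)=[CH2:6]>>O=C[C@@:8]1(Cl)[CH2:3][CH:5]=[CH:9][CH2:1][CH2:6]1`. What sits on the reacting atoms? In the left-hand molecule, C1 and C3 are the two methylene ends of a chain of four carbons, with C9 and C5 between them, and you find no substituent on any of the four. Now the second molecule. C6 is a bare methylene end as well, while its neighbour C8 carries a chlorine atom and a formyl group. So both substituents stand on one carbon.

What has to change? Compare the right-hand side, and you see that C1-C6 forms and C3-C8 forms. Those two new bonds close a six-membered ring. C9-C5 rises to a double bond, and C1-C9, C5-C3 and C6-C8 each drop to a single bond. C8 becomes a ring carbon that still holds its chlorine atom and its formyl group.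

As drawn, from left to right, this step is a Diels-Alder reaction.

Where does the calculation stand? The saddle point and the minima on both sides were optimised at B3LYP-D3(BJ)/def2-SVP, and every other level you meet here is a single point on those geometries. At the saddle point the reacting atoms form a ring of six atoms, and the transition state is endo and s-cis, with formyl as the reference group. Two questions are open. How high is the barrier, and how far does that number differ from level to level?

Unless something else is named, an energy here is an electronic energy at B3LYP-D3(BJ)/def2-SVP in the gas phase and a barrier is counted from the separated molecules. For the climb to the saddle point, the calculation gives an 8.1 kcal/mol barrier in electronic energy above the separated molecules at B3LYP-D3(BJ)/def2-SVP in the gas phase. And the whole step, from the left-hand side to the right? There you get a reaction energy of -47.9 kcal/mol in electronic energy between the separate, relaxed molecules of the two sides at B3LYP-D3(BJ)/def2-SVP in the gas phase.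

Now keep the structures and change the level. What comes out at M06-2X/6-311+G(d,p)? The single point on the saddle point yields a 12.2 kcal/mol barrier in electronic energy above the separated molecules at M06-2X/6-311+G(d,p)//B3LYP-D3(BJ)/def2-SVP in the gas phase. For the whole step, the same treatment yields a reaction energy of -49.9 kcal/mol in electronic energy between the separate, relaxed molecules of the two sides at M06-2X/6-311+G(d,p)//B3LYP-D3(BJ)/def2-SVP in the gas phase. Going from B3LYP-D3(BJ)/def2-SVP to M06-2X/6-311+G(d,p)//B3LYP-D3(BJ)/def2-SVP, in electronic energy in the gas phase, raises the barrier, counted from the separated molecules, by 4.1 kcal/mol.

One more calculation remains for you. Its single point on the saddle point yields an 8.6 kcal/mol barrier in electronic energy above the separated molecules at PBE0-D3(BJ)/def2-TZVP//B3LYP-D3(BJ)/def2-SVP in the gas phase. The whole step comes out as a reaction energy of -51.4 kcal/mol in electronic energy between the separate, relaxed molecules of the two sides at PBE0-D3(BJ)/def2-TZVP//B3LYP-D3(BJ)/def2-SVP in the gas phase. Going from B3LYP-D3(BJ)/def2-SVP to PBE0-D3(BJ)/def2-TZVP//B3LYP-D3(BJ)/def2-SVP, in electronic energy in the gas phase, moves the barrier, counted from the separated molecules, by 0.5 kcal/mol: the two values count as about the same.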